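What sits on the reacting atoms? In `CC(=O)[N-:5][N+:2](C)=[CH2:7]` the methylene carbon C7 is doubly bonded to N2, which bears a methyl group and a formal positive charge. N2 is bonded to N5, which carries the formal negative charge and an acetyl group. In `C[Se][CH:1]=[CH2:9]` the double bond runs from C1, which holds the methylselanyl group, to the unsubstituted methylene C9.

Which bonds must change? C7-C1 forms and N5-C9 forms. The product `C[Se][C@H:1]1[CH2:7][N:2](C)[N:5](C(C)=O)[CH2:9]1` holds a saturated ring of five atoms. In it C7-N2 drops to a single bond and C1-C9 drops to a single bond. The saddle point has the endo shape.

How high would one place the barrier from the structures alone? The forecaster reasoned that the acetyl group spreads the negative charge of N5 into its carbonyl and should make the dipole slower to react. It thought that the dipole was otherwise open to attack. The forecaster judged the vinyl selenide to be an ordinary partner for such a ring closure.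

How far down would the product lie? The forecaster argued that two pi bonds are traded for two sigma bonds in an unstrained ring and that the dipole starts high in energy. It expected the conjugation lost at N5 to take something away from that release.

A convention comes before any energy: what follows is electronic energy at ωB97M-V/def2-TZVP on geometries from B3LYP-D3(BJ)/def2-SVP in the gas phase wherever nothing else is named, with each barrier counted from the separated molecules. The climb to the saddle point then appears as an 11.3 kcal/mol barrier in electronic energy above the separated molecules at ωB97M-V/def2-TZVP//B3LYP-D3(BJ)/def2-SVP in the gas phase. The blind forecast of 13.0 kcal/mol for the barrier in electronic energy above the separated molecules at ωB97M-V/def2-TZVP//B3LYP-D3(BJ)/def2-SVP in the gas phase came out 1.7 kcal/mol too high, which counts as a hit. On the energy of the ring closure, the blind forecast of -34.0 kcal/mol for the reaction energy in electronic energy between the separate, relaxed molecules of the two sides at ωB97M-V/def2-TZVP//B3LYP-D3(BJ)/def2-SVP in the gas phase came out 13.9 kcal/mol too high.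

What becomes of this climb in the other kinds of energy? With vibrations included, going from electronic energy to electronic energy with zero-point energy at B3LYP-D3(BJ)/def2-SVP in the gas phase raises the barrier, counted from the separated molecules, by 1.2 kcal/mol. As for the thermal step, going from electronic energy to enthalpy at B3LYP-D3(BJ)/def2-SVP in the gas phase moves the barrier, counted from the separated molecules, by 0.8 kcal/mol, which counts as about the same.

The free energy of activation is the free energy of the saddle point minus that of the starting molecules, the quantity that enters a rate expression. The calculation finds a 25.3 kcal/mol barrier in free energy (harmonic, 1 atm) above the separated molecules at ωB97M-V/def2-TZVP//B3LYP-D3(BJ)/def2-SVP in the gas phase. With the low modes treated differently the same saddle point has a 25.9 kcal/mol barrier in free energy (low modes after Grimme, 1 atm) above the separated molecules at ωB97M-V/def2-TZVP//B3LYP-D3(BJ)/def2-SVP in the gas phase. The other standard state leaves a 23.4 kcal/mol barrier in free energy (harmonic, 1 M) above the separated molecules at ωB97M-V/def2-TZVP//B3LYP-D3(BJ)/def2-SVP in the gas phase, and with both changes there is a 24.0 kcal/mol barrier in free energy (low modes after Grimme, 1 M) above the separated molecules at ωB97M-V/def2-TZVP//B3LYP-D3(BJ)/def2-SVP in the gas phase.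

What do other levels make of the same geometries? Side by side, with the saddle point and the minima on both sides kept as optimised at B3LYP-D3(BJ)/def2-SVP, the barrier in electronic energy above the separated molecules in the gas phase comes to 6.0 kcal/mol at B3LYP-D3(BJ)/def2-SVP, 11.9 kcal/mol at M06-2X/def2-TZVP, 8.5 kcal/mol at PBE0-D3(BJ)/def2-TZVP, 12.7 kcal/mol at ωB97X-D/def2-TZVP and 11.3 kcal/mol at ωB97M-V/def2-TZVP.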